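What sits at the reacting atoms, straight off the drawing: in `CC(C)(c1cc(F)cc(F)c1)[C:7]#[CH:8].Cl[B:9](Cl)[Cl:4]>>CC(C)(c1cc(F)cc(F)c1)/[C:7](=[CH:8]/[B:9](Cl)Cl)[Cl:4]`, the terminal alkyne carbon C8 carries a hydrogen, and its neighbour C7 carries a quaternary carbon. That quaternary carbon holds two methyl groups and a phenyl ring with fluorine at both meta positions. The second molecule is boron trichloride, `Cl[B:9](Cl)[Cl:4]`: B9 carries three chlorines, Cl4 among them, and has no fourth substituent.

As drawn, from left to right, this step is a haloboration of an alkyne, boron and the halogen adding to one side over four centres.

Two separate neutral molecules go in, and one neutral molecule comes out; no atom in the drawing carries a formal charge. Two bonds form, C8-B9 and C7-Cl4, and one breaks, B9-Cl4. The terminal carbon is the one that takes boron, and the internal carbon is the one that takes chlorine. C8-C7 is a triple bond in the alkyne and a double bond in the product. In the product, C7 bears Cl4 and the quaternary carbon, C8 bears B9 and its hydrogen, and B9 bears C8 and two chlorines, which leaves boron three-coordinate. As drawn, Cl4 and B9 stand on the same side of C8-C7, with the quaternary carbon across from B9.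

Counted from the separated molecules: electronic energies, gas phase, geometries from B3LYP-D3(BJ)/def2-SVP throughout. Between B3LYP-D3(BJ)/def2-SVP and ωB97M-V/def2-TZVP this step's barrier moves by +5.0 kcal/mol: from 5.9 kcal/mol to 10.9 kcal/mol. The median move among 87 steps of its class computed alike is +4.5 kcal/mol; eight of ten of those steps lie between +3.1 kcal/mol and +5.2 kcal/mol: this step lies inside that span. For a next step computed alike, put the ωB97M-V/def2-TZVP barrier at the B3LYP-D3(BJ)/def2-SVP barrier plus the class's median, allowance 1.4 kcal/mol: the sum lay that near in eight of ten or more of the steps counted. Left as it stands, this step's 5.9 kcal/mol at B3LYP-D3(BJ)/def2-SVP lies 5.0 kcal/mol from its barrier at ωB97M-V/def2-TZVP; the median puts the sum at 10.4 kcal/mol, a distance of 0.5 kcal/mol: within the allowance. This step belongs to the 87 steps counted.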